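Bonds come first, so I write the step down as drawn: `CCC(=O)NC1=NN(C(=O)CC)[C@](C)(CC[CH:5]=[CH2:8])S1.Fc1ccc([C:2]#[N+:6][O-:3])cc1>>CCC(=O)NC1=NN(C(=O)CC)[C@](C)(CC[C@@H:5]2[CH2:8][C:2](c3ccc(F)cc3)=[N:6][O:3]2)S1`. C8-C2 forms. C5-O3 forms. No bond on this drawing breaks. C8-C5 drops to a single bond, and C2-N6 drops to a double bond. N6-O3 is drawn single on both sides, so I leave it for the bond orders.

This is a cycloaddition of a nitrile oxide to a terminal alkene.

Now I look at what sits on the reacting atoms. C8 is the terminal methylene of the substrate and carries only hydrogens. C5 carries one hydrogen and a chain of two methylene groups. That chain reaches a ring carbon that also bears a methyl group. This ring has five atoms: one sulfur, two nitrogens and two carbons. On the other partner, C2 carries the fluorophenyl ring, and N6 stands between C2 and O3. The product holds a new ring of five atoms.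

That gives me my questions. How long are C8-C2 and C5-O3 at the saddle point? How far has each bond changed there? Which partner gives up charge? How large is the barrier, and where does the step finish? Both energies and geometries rest on a neural network potential named OrbMol v2. The potential was trained to match ωB97M-V/def2-TZVPD. A small network taught on like steps at the potential's target DFT level corrected both geometries and energies.

I take the lengths now. The saddle point shows 2.15 Å for C8-C2 and 2.31 Å for C5-O3. For comparison, the closed ring has C8-C2 measuring 1.50 Å at the path's end and C5-O3 at 1.45 Å at the path's end.

Next I turn to bond orders. The charges and the Wiberg bond orders come from GFN2-xTB. The new bonds appear as C8-C2 with a bond order of 0.27 at the transition state and C5-O3 with a bond order of 0.18. The old bonds read C8-C5 with a bond order of 1.68, C2-N6 with a bond order of 2.06 and N6-O3 with a bond order of 1.37.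

Now the charge question. The substrate has given up electron density at the transition state, and the fluorophenyl nitrile oxide has taken up electron density at the saddle point.

Only the energies remain, and I need their footing.

Counting starts at the separate molecules, with gas-phase electronic energy.

For the climb, I write down an activation barrier of 13.7 kcal/mol. The step closes with a reaction energy that comes to -50.2 kcal/mol between the separated, relaxed molecules of the two sides. One initial conformer underlies the barrier.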